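`CCC[C:9]#[N+:1][S-:7].C1COC([C:3]#[N:8])O1`

A propyl chain sits on C9 of `CCC[C:9]#[N+:1][S-:7]`; N1 stands between C9 and S7, with the positive formal charge on N1 and the negative one on S7. In `C1COC([C:3]#[N:8])O1`, C3 of the cyano group is bonded to the ring carbon that lies between two oxygens. That ring has five atoms. The whole step is drawn as `CCC[C:9]#[N+:1][S-:7].C1COC([C:3]#[N:8])O1>>CCC[c:9]1[n:1][s:7][c:3](C2OCCO2)[n:8]1`. C9-N8 forms and S7-C3 forms, so a new ring closes through C9, N1, S7, C3 and N8, and it carries the propyl chain and the oxygen ring as substituents. The step drawn here, read from left to right, is a 1,3-dipolar cycloaddition of a nitrile sulfide to a cyano group.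

That much the drawing settles. How high is the saddle point between these two molecules, and is one number enough to say so?

The first answer needs a convention. Unless something else is named, barriers are counted from the separated molecules and given in electronic energy, in the gas phase, at ωB97M-V/def2-TZVP//B3LYP-D3(BJ)/def2-SVP. On that count the calculation finds a barrier that comes to 4.3 kcal/mol in electronic energy above the separated molecules at ωB97M-V/def2-TZVP//B3LYP-D3(BJ)/def2-SVP in the gas phase.

What do the motions of the nuclei do to this figure? Zero-point energy comes in next, and the saddle point then has a barrier that comes to 5.1 kcal/mol in electronic energy with zero-point energy above the separated molecules at ωB97M-V/def2-TZVP//B3LYP-D3(BJ)/def2-SVP in the gas phase. With enthalpy the step shows a barrier that comes to 4.7 kcal/mol in enthalpy above the separated molecules at ωB97M-V/def2-TZVP//B3LYP-D3(BJ)/def2-SVP in the gas phase.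

What does free energy make of the same saddle point? The harmonic treatment gives a barrier that comes to 17.8 kcal/mol in free energy (harmonic, 1 atm) above the separated molecules at ωB97M-V/def2-TZVP//B3LYP-D3(BJ)/def2-SVP in the gas phase. At B3LYP-D3(BJ)/def2-SVP in the gas phase, free energy (harmonic, 1 atm) in place of electronic energy raises the barrier, counted from the separated molecules, by 13.5 kcal/mol.

How much hangs on the low modes? Treated after Grimme, they give a barrier that comes to 18.8 kcal/mol in free energy (low modes after Grimme, 1 atm) above the separated molecules at ωB97M-V/def2-TZVP//B3LYP-D3(BJ)/def2-SVP in the gas phase.

And which standard state applies? For dissolved molecules, the standard state of a free energy is the fixed reference concentration at which each species is counted. With that reference, the harmonic treatment gives a barrier that comes to 15.9 kcal/mol in free energy (harmonic, 1 M) above the separated molecules at ωB97M-V/def2-TZVP//B3LYP-D3(BJ)/def2-SVP in the gas phase. The low modes after Grimme give a barrier that comes to 16.9 kcal/mol in free energy (low modes after Grimme, 1 M) above the separated molecules at ωB97M-V/def2-TZVP//B3LYP-D3(BJ)/def2-SVP in the gas phase.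

From where is all this counted? The two molecules also form a complex at the reactant end of the path, and that minimum is a starting point of its own. Counted from it, the saddle point has a barrier that comes to 14.3 kcal/mol in electronic energy above the complex of the two partners at ωB97M-V/def2-TZVP//B3LYP-D3(BJ)/def2-SVP in the gas phase. In free energy, the same complex gives a barrier that comes to 15.3 kcal/mol in free energy (harmonic, 1 M) above the complex of the two partners at ωB97M-V/def2-TZVP//B3LYP-D3(BJ)/def2-SVP in the gas phase.

How far apart do the two zeros lie? Counted from the complex of the two partners the barrier in electronic energy at B3LYP-D3(BJ)/def2-SVP in the gas phase is 13.0 kcal/mol higher than counted from the separated molecules. One caution: in a basis of this size each partner borrows the other's basis functions once the two are close, which lowers the complex and the transition state by a few kcal/mol against the separated molecules (basis-set superposition).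

Where does the step lead? The step has a reaction energy of -41.4 kcal/mol in electronic energy between the minima at the two ends of the path at B3LYP-D3(BJ)/def2-SVP in the gas phase. The step shows a reaction energy of -48.3 kcal/mol in electronic energy between the minima at the two ends of the path at ωB97M-V/def2-TZVP//B3LYP-D3(BJ)/def2-SVP in the gas phase.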